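Three groups sit on the reacting atoms of this step, one on the carbon of the nitrile oxide and one on each alkyne carbon: `O=[N+]([O-])c1ccc([C:1]#[N+:8][O-:5])cc1.COC(=O)[C:2]#[C:9]C(F)(F)F>>COC(=O)[c:2]1[o:5][n:8][c:1](-c2ccc([N+](=O)[O-])cc2)[c:9]1C(F)(F)F`. As drawn, from left to right, this step is a 1,3-dipolar cycloaddition of a nitrile oxide to an alkyne. The nitrile oxide carries a para-nitrophenyl group on C1, and its reacting chain runs C1, N8, O5, with a triple bond C1-N8, a formal positive charge on N8 and a formal negative charge on O5. The nitro group stands on the benzene ring at the position opposite C1. The two ends of the alkyne differ: C2 bears a methyl ester group, attached through its carbonyl carbon, and C9 bears a trifluoromethyl group, with the triple bond C9-C2 between them. Two bonds form in the step: C1-C9 forms between the nitrile oxide carbon and the trifluoromethyl-bearing carbon, and O5-C2 forms between the oxygen end of the nitrile oxide and the ester-bearing carbon. The product is a single molecule, an isoxazole, whose five-membered ring runs C2, O5, N8, C1, C9 and closes back on C2. It carries no formal charge on N8 or O5, and C1-N8 and C9-C2, drawn as triple bonds on the left, are drawn as ring bonds on the right. All barriers rest on electronic energies from B3LYP-D3(BJ)/def2-SVP; the structures are the gas-phase ones throughout, and a solvent model is laid on them in single-point calculations; barriers are heights above the separated molecules. For this step a barrier of 6.1 kcal/mol in the gas phase stands beside one of 7.5 kcal/mol in a conductor-like polarizable continuum model of acetonitrile: the change of medium shifts the barrier by +1.4 kcal/mol. Taking the 285 counted steps of the class together, eight of ten shifts lie from +1.1 kcal/mol to +2.9 kcal/mol, around a median of +2.0 kcal/mol; this step, itself counted, lies within that span. As for a further step of this class, the estimate of the barrier in the conductor-like model of acetonitrile is the value in the gas phase plus 2.0 kcal/mol; the margin that goes with the estimate is 0.9 kcal/mol (so far does the span reach from its median); the margin tells how well the one medium's barrier can stand in for the other's, nothing on the continuum model's accuracy. Taking this step as the case, 6.1 kcal/mol plus 2.0 kcal/mol is 8.1 kcal/mol, and the calculation in the conductor-like model of acetonitrile has 7.5 kcal/mol, a distance of 0.6 kcal/mol, inside the margin; had nothing been added, 1.4 kcal/mol would lie between the two.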